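Which groups sit on or next to the reacting atoms in `CO[C@@:2]12[CH:6]=[CH:11][C@@H:3]([O:1][C:4]1=O)[C:9](OC)=[CH:10]2>>CO[c:2]1[cH:6][cH:11][cH:3][c:9](OC)[cH:10]1.O=[C:4]=[O:1]`? C2 carries a methoxy group and no hydrogen. C3 carries one hydrogen. C4 is a carbonyl carbon, bonded to C2, to O1 and to the carbonyl oxygen. O1 links C4 to C3. Next to C3 stands C9, which bears the second methoxy group and is drawn double to C10. C10 carries one hydrogen and stands next to C2, between the two carbons that bear methoxy groups. C6 and C11 each carry one hydrogen; C6 is bonded to C2, C11 to C3, and the two are drawn double to each other.

The step drawn here, read from left to right, is a retro-Diels-Alder loss of carbon dioxide from the bicyclic adduct of a 2-pyrone and an alkyne.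

What is the skeleton of the reactant? C2 and C3 are its two bridgehead atoms, and three links of two atoms each join them: C6 and C11, C10 and C9, C4 and O1. Any two of the links close a ring with the bridgeheads. The reactant thus holds three six-membered rings.

Which bonds are cut? Two bonds break: C2-C4 and C3-O1. Both are single bonds from a bridgehead, and both belong to the link that holds C4 and O1. Once they are cut, that link leaves as a molecule of its own, C4 with its two oxygens, which is carbon dioxide. O1-C4 rises to a double bond.

What remains of the skeleton? The atoms C2, C6, C11, C3, C9 and C10 stay bonded in one ring, the benzene ring of the product. C2-C6 and C2-C10 gain double-bond character, as do C11-C3 and C3-C9. C6-C11 and C10-C9 are drawn double in the reactant and are ring bonds of the benzene in the product. The methoxy groups stay on C2 and C9, with C10 between them, and the hydrogen on C3 stays where it is.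

How high is the barrier, how far have the two breaking bonds come at the saddle point, and where does this step stand among its like?

At B3LYP-D3(BJ)/def2-SVP in the gas phase: electronic energies, counted from the minimum at the reactant end of the path; a bond's progress is the share made of its change in Wiberg bond order between the path's two ends. The step has a barrier of 14.3 kcal/mol and a reaction energy of -58.0 kcal/mol. At the saddle point C2-C4 measures 1.79 Å (bond order 0.60) and C3-O1 measures 1.87 Å (bond order 0.49).

On the mean the two breaking bonds have come 38% of their way at the saddle point; the 372 steps of its class computed alike show a median of 39%, eight of ten between 36% and 41%: this step lies inside that span. Up to a reaction energy of -53.4 kcal/mol, their median, these steps make up the more downhill half, with saddle points at a median of 39%; the other half at 39%: within a point of each other: in this class the two halves do not part; this step is of the more downhill half. Beside two other classes computed alike, from the most downhill on, each with its median reaction energy and the median of how far the bonds have come at its saddle points: this step's class, 372 steps: -53.4 kcal/mol, 39%; a Chapman rearrangement, 144 steps: -18.8 kcal/mol, 46%; a retro-hetero-Diels-Alder loss of sulfur dioxide from a sultine to a diene, 276 steps: +7.3 kcal/mol, 55%.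

Over the steps of this step's class the bond in C2-C4's place is the further along at the saddle point in 0 of every 100, the one in C3-O1's place in 83; in 17 the two are level or no call can be made; for this step no call can be made. On a next step of this step's class allow for 3 points to either side of the class's median: eight of ten or more of its steps lie within that.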